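`CC[C@@H:3](Cc1ccccc1)[C:7](=O)[CH:5]=[N+:6]=[N-:8]>>CC[C@@H:3](Cc1ccccc1)[CH:5]=[C:7]=O.[N:6]#[N:8]`

`CC[C@@H:3](CC(C)C)[C:7](=O)[CH:5]=[N+:6]=[N-:8]>>CC[C@@H:3](CC(C)C)[CH:5]=[C:7]=O.[N:6]#[N:8]`

One class holds both reactions shown: taken from left to right as drawn, either one is a Wolff rearrangement.

A single group separates the two reactions: C3 carries a benzyl group in the benzyl member and an isobutyl group in the isobutyl member. On the left-hand side of each reaction stands one molecule, a diazo ketone. In it C3 is bonded to the carbonyl carbon C7, and C7 to C5, which bears the diazo unit of N6 and N8, with a formal positive charge on N6 and a formal negative charge on N8. On the right-hand side of each reaction stand two molecules: a ketene, in which C3 is bonded to C5 and C5 to C7, and dinitrogen, made up of N6 and N8 and free of formal charges. The right-hand side has one new bond, C3-C5. Two bonds of the left-hand side are gone: C3-C7 and C5-N6. C7-C5, single on the left, rises to a double bond. N6-N8, drawn double on the left, is triple on the right. The changed group stands directly on C3, an atom whose bonds change, on both sides of each reaction. Its methylene carbon is the atom bonded to C3 in either member, and the phenyl ring of the benzyl group and the branching carbon of the isobutyl group are each bonded to that methylene, two bonds from C3.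

A reaction energy is, for both members, the difference between the separate, relaxed molecules of the two sides, left-hand side subtracted from right-hand side; two reaction energies within 1.0 kcal/mol of each other are too close to call; otherwise the more negative one is named as the lower; structures are not part of the comparison: reactants and products are the gas-phase ones in both media; only the medium changes; the reaction energies stay electronic and at B3LYP-D3(BJ)/def2-SVP.

Taken in the gas phase, the reaction energy is -20.4 kcal/mol in the benzyl member's case and -21.6 kcal/mol in the isobutyl member's; the isobutyl member's reaction energy is the lower of the two, by 1.2 kcal/mol.

For the reaction energy in a conductor-like polarizable continuum model of acetonitrile the calculation returns -18.3 kcal/mol for the benzyl member and -18.6 kcal/mol for the isobutyl member: too close to call, the difference being 0.3 kcal/mol.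

Subtracting the benzyl member's reaction energy from the isobutyl member's gives the energy of a formal exchange: the isobutyl member's reaction forwards, the benzyl member's backwards.

Between the gas phase and the conductor-like model of acetonitrile the shifts in reaction energy are +2.1 kcal/mol for the benzyl member, +3.0 kcal/mol for the isobutyl member; the difference was -1.2 kcal/mol and becomes -0.3 kcal/mol: a change of 0.9 kcal/mol.

In this class, where 135 pairs of 108 reactions are counted, 0.6 kcal/mol is the median size of a difference's change, 2.5 kcal/mol that of a reaction energy's shift; in eight pairs out of ten the change is 1.0 kcal/mol or less; a lower member can be named in the gas phase in 63 pairs: in the conductor-like model of acetonitrile the same member is lower in 50, the other in none, and the call is too close in 13; this pair was itself counted.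

For a pair of the class that was not counted, the difference in the gas phase is kept as the estimate in the conductor-like model of acetonitrile, with 1.0 kcal/mol either way covering eight cases out of ten; in 50 of the 63 ranked pairs the lower member stays the same; one reaction energy alone shifts by 2.5 kcal/mol in the median, at least double the 0.6 kcal/mol of a difference; the counts compare one setting with the other and give no verdict on the continuum model.

This pair: a change of 0.9 kcal/mol in the difference, within the 1.0 kcal/mol that covers eight pairs in ten; and a ranking is possible in the gas phase (the isobutyl member lower) but not in the conductor-like model of acetonitrile.

How often such an estimate holds was counted on some computed cases of the class; for further cases it may hold less often.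

The gas-phase reaction energies are better taken from ωB97M-V/def2-TZVP, which on the same geometries gives -31.3 kcal/mol for the benzyl member and -32.4 kcal/mol for the isobutyl member.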